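Exam question: in `C/[CH:5]=[C:8](\N)[CH:1]=O>>C[CH:5]1[C:1](=O)[CH:8]1N`, which bonds have to be made and broken among C1, C5, C8 and H1, and what barrier does the step carry? The class of this step gathers steps that start from one molecule, drawn from a public data set and recomputed alike, in each of which, as here, a carbon-carbon bond forms, a carbon-hydrogen bond forms, a carbon-hydrogen bond breaks and a carbon-carbon double bond becomes a single bond. In the steps of one class the same bonds change and the same ones share an atom; the members have at most 9 non-hydrogen atoms. C1-C5 and C8-H1 have to be made, C1-H1 has to be broken, and C8-C5 drops to a single bond. The reactant is an open chain of four carbons: a methyl group, then C5, C8 and C1. C1 is an aldehyde carbon, carrying the oxygen by a double bond, the hydrogen H1 and a single bond to C8. C8 is one end of the carbon-carbon double bond and also bears the amino group. C5 is the other end and bears the methyl group and one hydrogen. At the saddle point the reacting atoms C1, C5, C8 and H1 form a ring of four atoms. The product is a cyclopropanone: C1-C5 closes a three-membered carbon ring, with C1 now a ketone carbon and C8 now bearing both the former H1 and the amino group. Barriers from the minimum at the reactant end of the path, in electronic energy, in the gas phase, on geometries optimised at B3LYP-D3(BJ)/def2-SVP. Between B3LYP/def2-SVP and B3LYP-D3(BJ)/def2-SVP this step's barrier moves by +0.5 kcal/mol: from 79.9 kcal/mol to 80.4 kcal/mol. Eight of ten of the 53 steps of its class computed alike show a move between -0.6 kcal/mol and +0.7 kcal/mol, with a median of +0.1 kcal/mol: this step lies inside that span. A small median move, +0.1 kcal/mol: the allowance is what to mind; what carries over to a next step computed alike is the barrier at B3LYP/def2-SVP plus the class's median, with an allowance of 0.7 kcal/mol, as an estimate of the barrier at B3LYP-D3(BJ)/def2-SVP: it held in eight of ten or more of these steps. This step's own barriers, 79.9 kcal/mol at B3LYP/def2-SVP and 80.4 kcal/mol at B3LYP-D3(BJ)/def2-SVP, differ by 0.5 kcal/mol; adding the median gives 80.0 kcal/mol and leaves 0.4 kcal/mol: within the allowance. The 53 steps counted include this step.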